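Notes to self on one pair. The hydrogen member: `C[C:1]1(C)[CH:4]=[CH:5][CH:2]=[CH:3][S:9]1>>C[C:1](C)=[CH:4]/[CH:5]=[CH:2]\[CH:3]=[S:9]`. The methoxy member: `CO[C:4]1=[CH:5][CH:2]=[CH:3][S:9][C:1]1(C)C>>CO[C:4](/[CH:5]=[CH:2]\[CH:3]=[S:9])=[C:1](C)C`.

Taken from left to right as drawn, the one reaction is a six-electron ring opening of a 2H-thiopyran, in which the bond from sulfur to the saturated ring carbon breaks, to an open-chain thiocarbonyl compound with a cis middle double bond and so is the other.

Same in both members: the left-hand side is a six-membered ring of one sulfur and five carbons, and the right-hand side is an open chain. Going around the ring, the atoms in sequence are S9, C1, C4, C5, C2, C3 and back to S9. C1 is the saturated carbon and carries two methyl groups; the double bonds are C4-C5 and C2-C3. On the right-hand side, S9 is at one end of the chain and C1, with its two methyl groups, at the other, with C3, C2, C5 and C4 in sequence between them.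

The bond changes are the same for both members. S9-C1 breaks. S9-C3 rises to a double bond, C1-C4 rises to a double bond and C5-C2 rises to a double bond. C4-C5 drops to a single bond and C2-C3 drops to a single bond.

The one changed group stands on C4: the hydrogen member has a hydrogen there, the methoxy member a methoxy group joined through its oxygen. On the left-hand side, C4 is a ring carbon of the C4-C5 double bond, and it is next to C1, one end of the bond that breaks. On the right-hand side, the group is on C4 as an atom of the C1-C4 double bond. On both sides it sits directly on an atom whose bonds change.

Right-hand side less left-hand side, taken between the reactant and the product, each at its lowest located minimum: that is either member's reaction energy; what is compared throughout is the electronic reaction energy at B3LYP-D3(BJ)/def2-SVP; structures are not part of the comparison: reactants and products are the gas-phase ones in both media; which member has the lower, that is the more negative, reaction energy is said only for differences above 1.0 kcal/mol.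

The hydrogen member's reaction energy in the gas phase amounts to 10.9 kcal/mol, the methoxy member's to 17.6 kcal/mol: a difference of 6.7 kcal/mol, and the hydrogen member lies lower.

Taken in a conductor-like polarizable continuum model of toluene, the reaction energy is 9.6 kcal/mol in the hydrogen member's case and 16.7 kcal/mol in the methoxy member's: a difference of 7.1 kcal/mol, and the hydrogen member lies lower.

The methoxy member's reaction energy less the hydrogen member's equals the energy of an exchange on paper, in which the methoxy member's reaction runs forwards and the hydrogen member's backwards.

As the medium changes, the hydrogen member's reaction energy shifts by -1.3 kcal/mol, the methoxy member's by -0.9 kcal/mol; with its sign, the difference is +6.7 kcal/mol before and +7.1 kcal/mol after the change, 0.4 kcal/mol apart.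

For 222 pairs from 205 reactions of the class, a pair's difference changes by a median of 0.3 kcal/mol, against 0.7 kcal/mol for a reaction energy alone, both as sizes; in eight pairs out of ten the change is 0.6 kcal/mol or less; 181 pairs can be ranked in the gas phase, and in the conductor-like model of toluene the ranking is unchanged in 177, reversed in none and lost, as too close, in 4; this pair is part of that count.

If a further pair from the class is to be judged, estimate the difference in the conductor-like model of toluene by the one in the gas phase; eight times out of ten the two lie within 0.6 kcal/mol; in 177 of the 181 ranked pairs the lower member stays the same; single reaction energies are shifted at least twice as much, 0.7 kcal/mol against 0.3 kcal/mol in the median; what is measured is the change of medium, not the error of the continuum model.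

Carried over unchanged, this pair's difference would be off by 0.4 kcal/mol, within the 0.6 kcal/mol allowed; in the gas phase as in the conductor-like model of toluene, the lower reaction energy belongs to the hydrogen member.

How often such an estimate holds was counted on some computed cases of the class; for further cases it may hold less often.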